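Which bonds have to be made and broken in `C1CC1[N+:8](=[CH2:3])[O-:7].C[C:5]#[C:6]C1CCC1>>C[C:5]1=[C:6](C2CCC2)[CH2:3][N:8](C2CC2)[O:7]1`? Two bonds form. C3-C6 joins the methylene carbon of the left-hand molecule to the alkyne carbon that bears the cyclobutyl group, and O7-C5 joins the negatively charged oxygen to the alkyne carbon that bears the methyl group. Nothing breaks outright: C3-N8 drops to a single bond, and C6-C5 goes from a triple bond to a double bond. Walk around the product and you pass C5, C6, C3, N8 and O7, a ring of five atoms, with the cyclopropyl group still on N8 and the formal charges gone.

As drawn, from left to right, this step is a 1,3-dipolar cycloaddition of a nitrone to an alkyne.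

Where do the energies come from? The saddle point and the minima on both sides were optimised at B3LYP-D3(BJ)/def2-SVP, and at the saddle point the reacting atoms form a ring of five atoms. Every other level here is a single point on those structures. What is open, then? How high is the barrier at each level, and how far does the number shift from one level to another? And what is the reaction energy at each of them?

Unless something else is named, barriers are counted from the separated molecules and given in electronic energy, in the gas phase, at B3LYP-D3(BJ)/def2-SVP.

Take the shifts before the barriers. Begin with a change of basis set alone: in electronic energy in the gas phase, the change from B3LYP-D3(BJ)/def2-SVP to B3LYP-D3(BJ)/6-31G(d)//B3LYP-D3(BJ)/def2-SVP moves the barrier, counted from the separated molecules, by 0.7 kcal/mol: the two values count as about the same. What about a change of functional alone? Here, in electronic energy in the gas phase, the change from B3LYP-D3(BJ)/def2-SVP to PBE0-D3(BJ)/def2-SVP//B3LYP-D3(BJ)/def2-SVP lowers the barrier, counted from the separated molecules, by 1.2 kcal/mol. Now change the functional and the basis set in one go: in electronic energy in the gas phase, the change from B3LYP-D3(BJ)/def2-SVP to PBE0-D3(BJ)/def2-TZVP//B3LYP-D3(BJ)/def2-SVP raises the barrier, counted from the separated molecules, by 2.5 kcal/mol. Two levels remain, each with a new functional and a new basis set. For the first of them, in electronic energy in the gas phase, the change from B3LYP-D3(BJ)/def2-SVP to M06-2X/def2-TZVP//B3LYP-D3(BJ)/def2-SVP raises the barrier, counted from the separated molecules, by 6.4 kcal/mol. For the second, in electronic energy in the gas phase, the change from B3LYP-D3(BJ)/def2-SVP to ωB97X-D/def2-TZVP//B3LYP-D3(BJ)/def2-SVP raises the barrier, counted from the separated molecules, by 6.5 kcal/mol.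

Now for the barriers themselves, in that same order. Your starting point is a barrier of 10.0 kcal/mol at B3LYP-D3(BJ)/def2-SVP in the gas phase, in electronic energy, above the separated molecules. The change of basis set gives a barrier of 9.3 kcal/mol at B3LYP-D3(BJ)/6-31G(d)//B3LYP-D3(BJ)/def2-SVP in the gas phase, in electronic energy, above the separated molecules. The change of functional gives a barrier of 8.8 kcal/mol at PBE0-D3(BJ)/def2-SVP//B3LYP-D3(BJ)/def2-SVP in the gas phase, in electronic energy, above the separated molecules. With functional and basis set both changed, the calculation has a barrier of 12.5 kcal/mol at PBE0-D3(BJ)/def2-TZVP//B3LYP-D3(BJ)/def2-SVP in the gas phase, in electronic energy, above the separated molecules. The next level has a barrier of 16.4 kcal/mol at M06-2X/def2-TZVP//B3LYP-D3(BJ)/def2-SVP in the gas phase, in electronic energy, above the separated molecules. The last one has a barrier of 16.5 kcal/mol at ωB97X-D/def2-TZVP//B3LYP-D3(BJ)/def2-SVP in the gas phase, in electronic energy, above the separated molecules.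

Now the reaction energies, level by level in the same order. You begin with a -48.6 kcal/mol reaction energy at B3LYP-D3(BJ)/def2-SVP in the gas phase, in electronic energy, between the separate, relaxed molecules of the two sides. The change of basis set gives a -50.5 kcal/mol reaction energy at B3LYP-D3(BJ)/6-31G(d)//B3LYP-D3(BJ)/def2-SVP in the gas phase, in electronic energy, between the separate, relaxed molecules of the two sides. The change of functional gives a -56.1 kcal/mol reaction energy at PBE0-D3(BJ)/def2-SVP//B3LYP-D3(BJ)/def2-SVP in the gas phase, in electronic energy, between the separate, relaxed molecules of the two sides. With both changed, you have a -51.1 kcal/mol reaction energy at PBE0-D3(BJ)/def2-TZVP//B3LYP-D3(BJ)/def2-SVP in the gas phase, in electronic energy, between the separate, relaxed molecules of the two sides. The next level has a -46.8 kcal/mol reaction energy at M06-2X/def2-TZVP//B3LYP-D3(BJ)/def2-SVP in the gas phase, in electronic energy, between the separate, relaxed molecules of the two sides. The last one has a -48.6 kcal/mol reaction energy at ωB97X-D/def2-TZVP//B3LYP-D3(BJ)/def2-SVP in the gas phase, in electronic energy, between the separate, relaxed molecules of the two sides.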